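`CC[C@]1(C(=O)OC)C[C@@H:4]2[N:1]=[N:5][C@@:7]1(C)[N:2]=[N:3]2`

C7 carries a methyl group and is bonded to the quaternary carbon that bears the ethyl group and the methyl ester. C4 carries one hydrogen and is bonded to a methylene carbon, which links it to that same quaternary carbon. N1 and N5 form one azo bridge between C4 and C7, and N2 and N3 form the other. The step as drawn is `CC[C@]1(C(=O)OC)C[C@@H:4]2[N:1]=[N:5][C@@:7]1(C)[N:2]=[N:3]2>>CC[C@]1(C(=O)OC)C[CH:4]=[N:1][N:5]=[C:7]1C.[N:3]#[N:2]`. As drawn, from left to right, this step is a retro-Diels-Alder loss of dinitrogen from the bicyclic adduct of an azine and an alkene. C7-N2 and N3-C4 break, and N2 and N3 leave as dinitrogen. C7-N5 and C4-N1 rise to double bonds, N2-N3 rises to a triple bond, and N1-N5 drops to a single bond.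

The forecaster reasoned that dinitrogen was an exceptionally stable small molecule. It reasoned also that the azine would gain conjugation that the azo bridge lacked. From both, the forecaster expected a strongly exothermic step. The forecaster thought that the second azo bridge would assist the loss of dinitrogen. It pictured both carbon-nitrogen bonds lengthening in concert. The forecaster judged that C4 and C7 would both support partial radical or cationic character. A barrier under that of a simple monocyclic azoalkane was therefore expected.

For the energies that come next, barriers are counted from the reactant at its lowest located minimum; unless something else is named they are given in electronic energy, in the gas phase, at ωB97M-V/def2-TZVP//B3LYP-D3(BJ)/def2-SVP. The calculation puts the saddle point at a barrier of 13.1 kcal/mol in electronic energy above the reactant at its lowest located minimum at ωB97M-V/def2-TZVP//B3LYP-D3(BJ)/def2-SVP in the gas phase. As to the height of this climb, the blind forecast of 30.0 kcal/mol for the barrier in electronic energy above the reactant at its lowest located minimum at ωB97M-V/def2-TZVP//B3LYP-D3(BJ)/def2-SVP in the gas phase lies 16.9 kcal/mol over the calculated value.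

Zero-point energy comes in next, with a barrier of 11.4 kcal/mol in electronic energy with zero-point energy above the reactant at its lowest located minimum at ωB97M-V/def2-TZVP//B3LYP-D3(BJ)/def2-SVP in the gas phase. Enthalpy comes to a barrier of 11.6 kcal/mol in enthalpy above the reactant at its lowest located minimum at ωB97M-V/def2-TZVP//B3LYP-D3(BJ)/def2-SVP in the gas phase. Free energy then stands at a barrier of 11.2 kcal/mol in free energy (harmonic, 1 atm) above the reactant at its lowest located minimum at ωB97M-V/def2-TZVP//B3LYP-D3(BJ)/def2-SVP in the gas phase. At the geometry level, going from electronic energy to free energy (harmonic, 1 atm) at B3LYP-D3(BJ)/def2-SVP in the gas phase lowers the barrier, counted from the reactant at its lowest located minimum, by 1.9 kcal/mol. The treatment of low modes gives a barrier of 11.2 kcal/mol in free energy (low modes after Grimme, 1 atm) above the reactant at its lowest located minimum at ωB97M-V/def2-TZVP//B3LYP-D3(BJ)/def2-SVP in the gas phase.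

For a dissolved species, the standard state of a free energy is the reference concentration at which its molar free energy is quoted. The molar state gives a barrier of 11.2 kcal/mol in free energy (harmonic, 1 M) above the reactant at its lowest located minimum at ωB97M-V/def2-TZVP//B3LYP-D3(BJ)/def2-SVP in the gas phase. Combined with the low-mode treatment, it gives a barrier of 11.2 kcal/mol in free energy (low modes after Grimme, 1 M) above the reactant at its lowest located minimum at ωB97M-V/def2-TZVP//B3LYP-D3(BJ)/def2-SVP in the gas phase.

The count can also start elsewhere, since the path has a reactant end of its own. From there the step has a barrier of 11.5 kcal/mol in electronic energy above the minimum at the reactant end of the path at ωB97M-V/def2-TZVP//B3LYP-D3(BJ)/def2-SVP in the gas phase.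

Where does the step lead? The path ends on a reaction energy of -38.8 kcal/mol in electronic energy between the minima at the two ends of the path at ωB97M-V/def2-TZVP//B3LYP-D3(BJ)/def2-SVP in the gas phase. The step also shows a reaction energy of -36.4 kcal/mol in electronic energy between the minima at the two ends of the path at B3LYP-D3(BJ)/def2-SVP in the gas phase. The two sides show a reaction energy of -36.8 kcal/mol in electronic energy between the separate, relaxed molecules of the two sides at ωB97M-V/def2-TZVP//B3LYP-D3(BJ)/def2-SVP in the gas phase. The blind forecast of -50.0 kcal/mol for the reaction energy in electronic energy between the separate, relaxed molecules of the two sides at ωB97M-V/def2-TZVP//B3LYP-D3(BJ)/def2-SVP in the gas phase lies 13.2 kcal/mol under the calculated value.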